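Our two bonds in `C(=O)(c1[c:7]c(c(O)c(C(C)=O)c1)N(C[CH:8]=[CH2:6])C(=O)c1n[nH]nn1)C>>[CH2:6][C@H:8]1CN(C(c2n[nH]nn2)=O)c2c(O)c(cc(C(=O)C)[c:7]12)C(=O)C` are C8-C7 and C6-C8. C8-C7 forms, C6-C8 becomes a single bond, and no bond breaks outright. The step is an attack of an aryl radical on an allyl group that makes a five-membered ring.

Now we look at the surroundings. C7 is a carbon of the benzene ring with a free valence as drawn, and it bears no hydrogen. One ring neighbour of C7 carries an acetyl group and the other carries the nitrogen. That nitrogen holds the allyl group through a methylene, and it also holds a carbonyl group joined to a tetrazole ring. A hydroxyl group and a second acetyl group stand elsewhere on the benzene ring. C8 is the inner alkene carbon, bonded to that methylene, and C6 is the terminal alkene carbon. In the product C8 is a stereocentre inside the new ring, and C6 carries the free valence as a methylene group outside it.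

So we have questions for the board. How long is C8-C7 in the transition state? How far has C6-C8 stretched there? How high is the climb, and where does the step finish?

We find a C8-C7 distance of 2.24 Å at the transition state, next to C6-C8 measuring 1.35 Å at the transition state. Beside that pair we set C6-C8 measuring 1.32 Å at the reactant end and C6-C8 measuring 1.48 Å at the end of the path. The new ring bond shows C8-C7 at 1.52 Å at the path's end.

Now the energies: the zero is the reactant-side minimum, in gas-phase electronic energy. The origin of energies and structures is a neural network potential, OrbMol v2. For the climb, the computation yields a barrier that comes to 4.4 kcal/mol. For the whole step we have a -27.9 kcal/mol reaction energy between the path's two minima. A single starting conformer underlies the barrier. The potential was trained to match ωB97M-V in def2-TZVPD.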